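The forecaster could see the structures, the bonds that change, the level and the medium; it could see no number of the calculation.

The reaction as drawn: `Cl[C:3]([CH:1]=[C:5]=[O:9])=[O:7].FC(F)(F)[C:8](C(F)(F)F)=[O:6]>>FC(F)(F)[C:8]1(C(F)(F)F)[O:7][C:3](Cl)=[CH:1][C:5](=[O:9])[O:6]1`. The step drawn here, read from left to right, is a [4+2] cycloaddition of an alpha-oxoketene with a carbonyl compound to a 1,3-dioxin-4-one. Partner A is `[O:9]=[C:5]=[CH:1][C:3](=[O:7])Cl`, which bears C1, C3, C5, O7 and O9, and partner B is `[O:6]=[C:8](C(F)(F)F)C(F)(F)F`, which bears O6 and C8.

Reading the labels off the drawing: C5 is the central ketene carbon, double-bonded to O9 and joined to C1. C1 is joined to C3, which carries the chlorine and the acyl oxygen O7. Partner B is a ketone: O6 is double-bonded to C8, and C8 bears two trifluoromethyl groups. Two bonds form, O7-C8 and C5-O6, and they close a six-membered ring of C8, O7, C3, C1, C5 and O6. In that ring C3-C1 rises to a double bond. O7-C3, C1-C5 and C8-O6 each drops to a single bond.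

The forecaster reasoned that C5 would be an extremely good electrophile, with a cumulated oxygen on one side and an acid chloride in conjugation. It expected the lone pair on O6 to engage C5 first, and it expected C5-O6 to be the shorter forming bond at the transition state. The two trifluoromethyl groups should make C8 unusually electrophilic for a ketone carbon and well disposed to accept O7. The forecaster thought the same groups would deplete the lone pairs on O6 and weaken its attack. The chlorine on C3 should draw density from O7, and the forecaster thought that this would slow the second bond slightly. O7-C8 should therefore be the longer forming bond at the transition state. The forecaster argued that two strong electrophilic centres meeting two oxygen donors would keep the barrier down, and it guessed a figure for it. It guessed a length for each forming bond as well. The forecaster concluded that the saddle point would sit roughly midway between the reactants and the product ring, a central transition state.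

Now to the computed path. In the calculation, the path has a single stage. Energies are given in electronic energy at ωB97M-V/def2-TZVP//B3LYP-D3(BJ)/def2-SVP in the gas phase, unless something else is named, and a barrier is counted from the separated molecules.

How high is the climb? The calculation gives a barrier of 5.6 kcal/mol in electronic energy above the separated molecules at ωB97M-V/def2-TZVP//B3LYP-D3(BJ)/def2-SVP in the gas phase. The blind forecast of 12.0 kcal/mol for the barrier in electronic energy above the separated molecules at ωB97M-V/def2-TZVP//B3LYP-D3(BJ)/def2-SVP in the gas phase lies 6.4 kcal/mol over the calculated value.

The whole step carries a reaction energy in electronic energy between the separate, relaxed molecules of the two sides at ωB97M-V/def2-TZVP//B3LYP-D3(BJ)/def2-SVP in the gas phase that comes to -20.9 kcal/mol.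

What does bending the two molecules into their saddle-point shapes cost? The electronic distortion energy of partner B at B3LYP-D3(BJ)/def2-SVP in the gas phase, 9.4 kcal/mol, is smaller than that of partner A, 16.3 kcal/mol. Set beside those costs stands an electronic interaction energy of -25.5 kcal/mol between the two distorted partners at the transition state at B3LYP-D3(BJ)/def2-SVP in the gas phase.

Now the frontier orbitals. Partner A has the HOMO of partner A at -7.9 eV at B3LYP-D3(BJ)/def2-SVP and the LUMO of partner A at -2.4 eV at B3LYP-D3(BJ)/def2-SVP. Partner B has the HOMO of partner B at -8.9 eV at B3LYP-D3(BJ)/def2-SVP and the LUMO of partner B at -3.0 eV at B3LYP-D3(BJ)/def2-SVP. The gap from the HOMO of partner A to the LUMO of partner B at B3LYP-D3(BJ)/def2-SVP, 5.0 eV, is smaller than the gap from the HOMO of partner B to the LUMO of partner A at B3LYP-D3(BJ)/def2-SVP, 6.5 eV.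

The charges are IAO charges and the bond orders are of Wiberg's kind, in the IAO basis, at B3LYP-D3(BJ)/def2-SVP. For the flow of charge, partner A has given up 0.09 e of charge at the transition state, and partner B has taken up 0.09 e of charge at the transition state.

Next, the forming bonds themselves. The optimised structure has an O7-C8 distance of 1.90 Å at the transition state. The forecast of 2.05 Å for O7-C8 is 0.15 Å longer than the calculated value and counts as a hit.

At the other new bond the computed geometry has a C5-O6 distance of 1.98 Å. The forecast of 1.85 Å for C5-O6 is 0.13 Å shorter than the calculated value and counts as a hit.

The path ends with an O7-C8 distance of 1.42 Å at the product end of the path and a C5-O6 distance of 1.41 Å.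

How far have the bonds come at the saddle point? The two new ones stand at an O7-C8 bond order of 0.35 at the transition state and a C5-O6 bond order of 0.27. Along the chain of partner A there are a C3-C1 bond order of 1.31, an O7-C3 bond order of 1.51 and a C1-C5 bond order of 1.36. The carbonyl of partner B has a C8-O6 bond order of 1.56. O7-C8 stands at 36% of its change in bond order, and C5-O6 stands at 29% of its change in bond order. The guess that C5-O6 would lead and be the shorter forming bond does not hold: at the transition state O7-C8 is shorter and further along. The two forming bonds have made 33% of their change in bond order on average, with a synchronicity of 0.88 at the transition state.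

As for the look of the saddle point, the blind forecast that the transition state would be central does not hold: the transition state is early.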